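`C=C[N:6]=[N+:3]=[N-:1].C/[CH:9]=[CH:8]\[N+](=O)[O-]>>C=C[N:6]1[N:3]=[N:1][C@@H:8]([N+](=O)[O-])[C@H:9]1C`

`CC(C)[N:6]=[N+:3]=[N-:1].C/[CH:9]=[CH:8]\[N+](=O)[O-]>>CC(C)[N:6]1[N:3]=[N:1][C@H:8]([N+](=O)[O-])[C@@H:9]1C`

Taken from left to right as drawn, the one reaction is a 1,3-dipolar cycloaddition of an azide to an alkene and so is the other.

In the vinyl member and in the isopropyl member alike, the left-hand side holds the same alkene, with the double bond C9-C8, a methyl group on C9 and a nitro group on C8. Beside it stands an azide, a chain of three nitrogens, N6, N3 and N1, drawn with a formal plus charge on N3 and a formal minus charge on N1. The right-hand side of each reaction is a single molecule built around a ring of five atoms: N6, N3, N1, C8 and C9. Two bonds are new there, N6-C9 and N1-C8. C9-C8 drops to a single bond. The azide chain, drawn with two double bonds on the left, has one on the right, and the formal charges on N3 and N1 are gone. The one group that is changed stands on N6: a vinyl group in the vinyl member, joined through a carbon of its double bond, and an isopropyl group in the isopropyl member, joined through its central carbon. On both sides of each reaction, that group sits directly on N6, an atom whose bonds change.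

Neither the kind of energy nor the medium changes: each number is an electronic reaction energy in the gas phase; the same structures, those optimised at B3LYP-D3(BJ)/def2-SVP, are used at both levels; right-hand side less left-hand side, taken between the separate, relaxed molecules of the two sides: that is either member's reaction energy; a difference of 1.0 kcal/mol or less is too close to call; above that, the lower reaction energy is the more negative or less positive one.

At B3LYP/def2-SVP the vinyl member shows a reaction energy of -20.0 kcal/mol, the isopropyl member one of -18.7 kcal/mol; the two differ by 1.3 kcal/mol, with the vinyl member the lower.

At B3LYP-D3(BJ)/def2-SVP the reaction energy of the vinyl member is -27.1 kcal/mol and that of the isopropyl member -26.5 kcal/mol: a difference of 0.6 kcal/mol, too close to call.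

On paper, the isopropyl member's reaction forwards and the vinyl member's backwards add up to an exchange, whose energy is the isopropyl member's reaction energy less the vinyl member's.

The shifts from B3LYP/def2-SVP to B3LYP-D3(BJ)/def2-SVP are -7.1 kcal/mol (the vinyl member) and -7.8 kcal/mol (the isopropyl member): the difference goes from +1.3 kcal/mol to +0.6 kcal/mol, a change of 0.7 kcal/mol.

For 490 pairs from 505 reactions of the class, a pair's difference changes by a median of 0.7 kcal/mol, against 7.2 kcal/mol for a reaction energy alone, both as sizes; in eight pairs out of ten the change is 1.2 kcal/mol or less; a lower member is named at B3LYP/def2-SVP in 353 pairs; at B3LYP-D3(BJ)/def2-SVP that member stays lower in 310, gives way in none, and the call is too close in 43; this pair is part of that count.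

If a further pair from the class is to be judged, the difference at B3LYP-D3(BJ)/def2-SVP can be put equal to the one at B3LYP/def2-SVP, a rule that is off by 1.2 kcal/mol or less eight times out of ten; of the 353 ranked pairs the ranking survives in 310; for a single reaction energy the median shift is 7.2 kcal/mol, two times the difference's 0.7 kcal/mol or more; what is measured is the change of level, not the error of either level.

For this pair the rule is off by 0.7 kcal/mol, a miss within the 1.2 kcal/mol that covers eight pairs in ten; and a ranking is possible at B3LYP/def2-SVP (the vinyl member lower) but not at B3LYP-D3(BJ)/def2-SVP.

How often such an estimate holds was counted on some computed cases of the class; for further cases it may hold less often.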